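Start at the reactant end of the path, where every bond still stands as drawn. You have two molecules in front of you, and this is the whole change you are going to follow: `c1coc([C:5]#[C:3][CH2:9][B:6]2OCCO2)c1.C[CH:8]=[O:1]>>C[C@@H:8]([C:5](c1ccco1)=[C:3]=[CH2:9])[O:1][B:6]1OCCO1`. The step drawn here, read from left to right, is a propargylboration of an aldehyde, in which the far end of the triple bond takes the carbonyl carbon over a ring of six.

Take the left-hand partner, `c1coc([C:5]#[C:3][CH2:9][B:6]2OCCO2)c1`, atom by atom. C5 carries the furan ring and is joined by a triple bond to C3. C3 is joined to the methylene carbon C9, and C9 holds the boron atom B6, which sits in a five-membered ring with two oxygens and two carbons. The other partner, `C[CH:8]=[O:1]`, offers the carbonyl carbon C8, double-bonded to O1 and carrying a methyl group and a hydrogen.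

Now read the right-hand side, `C[C@@H:8]([C:5](c1ccco1)=[C:3]=[CH2:9])[O:1][B:6]1OCCO1`, and ask of each labelled atom what it is attached to. O1 sits on boron, so B6-O1 forms. C8 sits on C5, so C5-C8 forms too. C9 has no boron left and has become a methylene end, so C9-B6 breaks. That makes two bonds formed and one broken. The chain C5, C3, C9 now carries two double bonds in a row: C5-C3 drops from a triple to a double bond and C3-C9 rises to a double bond, while O1-C8 drops to a single bond. Walk round from B6 through O1, C8, C5 and C3 to C9 and back to B6, and you count the six atoms of the ring at the transition state.

One convention for everything that comes next: the level is B3LYP-D3(BJ)/def2-SVP in the gas phase, the energies are given in electronic energy and a barrier is counted from the complex of the two partners, unless something else is named. Bond orders are Wiberg bond orders in the IAO basis and charges are IAO charges.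

Now keep your eye on C5, C8, O1 and B6 as you move along: 50% of the way along the stretch of the path in which the bonds change, the electronic energy at B3LYP-D3(BJ)/def2-SVP in the gas phase lies 10.8 kcal/mol above the complex of the two partners; C5-C8 measures 2.51 Å (bond order 0.12), B6-O1 measures 1.60 Å (0.62), C9-B6 measures 1.68 Å (0.76).

Where does the transition state lie? 64% of the stretch of the path in which the bonds change lies before the transition state. The saddle point carries a barrier that comes to 12.6 kcal/mol above the complex of the two partners, in electronic energy at B3LYP-D3(BJ)/def2-SVP in the gas phase. Beside it stands a barrier that comes to 14.9 kcal/mol above the complex of the two partners, in electronic energy at ωB97M-V/def2-TZVP//B3LYP-D3(BJ)/def2-SVP in the gas phase.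

How far have the bond changes come at that saddle point? Judged by how far the bond changes have come at the transition state, 43% on average (under 40% early, over 60% late), the transition state is central; the per cent of the stretch says where it lies on the way, which is another measure.

And do the three drawn bonds change together or one after the other? Along the path B6-O1 changes before C5-C8, and along the path C9-B6 lags behind B6-O1. Along the path C5-C8 and C9-B6 change together. You can put numbers on this: B6-O1 reaches half of its change at 43% of the stretch of the path in which the bonds change, C5-C8 reaches half of its change at 72% of that stretch and C9-B6 reaches half of its change at 73% of that stretch. The path has a single stage.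

Now look again at C5-C8 and C9-B6, with B6-O1 beside them: 98% of the way along the stretch of the path in which the bonds change, the electronic energy at B3LYP-D3(BJ)/def2-SVP in the gas phase lies 13.6 kcal/mol below the complex of the two partners; C5-C8 measures 1.58 Å (bond order 0.90), B6-O1 measures 1.37 Å (1.11), C9-B6 measures 2.38 Å (0.10).

The point at 98% of that stretch is not the path's end: its energy stands 17.1 kcal/mol above the minimum at the product end of the path. The calculation gives a -30.7 kcal/mol reaction energy between the minima at the two ends of the path, in electronic energy at B3LYP-D3(BJ)/def2-SVP in the gas phase.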